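`CC(=O)[C:8]#[N+:4][O-:9].CC(=O)[C:6]#[CH:7]`

Two bonds have to be made, C8-C7 and O9-C6, and none has to be broken outright, in this reaction: `CC(=O)[C:8]#[N+:4][O-:9].CC(=O)[C:6]#[CH:7]>>CC(=O)[c:8]1[n:4][o:9][c:6](C(C)=O)[cH:7]1`. On the left stand two small molecules, each with an acetyl group on one end of a triple bond. In `CC(=O)[C:8]#[N+:4][O-:9]` the acetyl group stands on C8, C8 is triple-bonded to N4, and N4 holds O9. N4 carries the formal plus charge and O9 the formal minus charge. That makes a nitrile oxide, a chain of three atoms with C8 at one end and O9 at the other. In `[CH:7]#[C:6]C(C)=O`, an alkyne, the acetyl group stands on C6, and the triple bond runs from C6 to C7, the end carbon with its one hydrogen. The product is `CC(=O)c1cc(C(C)=O)on1`, an isoxazole.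

Now I lay the chain against the triple bond and read off the connections: C8 bonds to C7, and O9 bonds to C6. The new ring runs from C8 to N4, on to O9, on to C6, on to C7 and back to C8. The acetyl groups end up on C8 and C6, with C7 and its hydrogen between them on one side of the ring and N4 and O9 on the other. The drawing fixes this one orientation of the chain on the triple bond. In the same step C8-N4 drops to a double bond and C7-C6 drops to a double bond. N4-O9 is drawn as a single bond on both sides of the arrow, while the formal charges on N4 and O9 are gone in the product as drawn. The acetyl groups come through the reaction as drawn, with their carbonyl bonds untouched. At the saddle point the reacting atoms C8, N4, O9, C6 and C7 form a ring of five atoms. What I want to know next is how high the barrier of this step is.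

Each number in a solvent rests on single points at the gas-phase geometries, in electronic energy at B3LYP-D3(BJ)/def2-SVP, and is set against the gas phase; the barrier is counted from the complex of the two partners; up to 0.5 kcal/mol counts as about the same. For the step as drawn the calculation finds a barrier of 10.3 kcal/mol in the gas phase. For acetonitrile, the conductor-like model raises the barrier by 0.1 kcal/mol; SMD raises it by 0.2 kcal/mol: both count as about the same as in the gas phase. For toluene, the conductor-like model raises the barrier by 0.1 kcal/mol; SMD raises it by 0.4 kcal/mol: both count as about the same as in the gas phase. Between the two solvents in the conductor-like model the barrier differs by 0.0 kcal/mol, which counts as about the same. The charges are IAO charges. The labelled atoms are C8, N4 and O9 of the nitrile oxide and C6 and C7 of the alkyne: C8-C7 and O9-C6 form between them, C8-N4 drops to a double bond, C7-C6 drops to a double bond, and N4-O9 stays drawn as a single bond. The labelled atoms bear 0.20 e less charge, whatever its sign, at the transition state than at the reactant end of the path. Of every 100 steps computed alike whose labelled atoms bear over 0.10 e less charge, signs aside, at the transition state, acetonitrile in the conductor-like model lowers the barrier in 31, leaves it about the same in 38 and raises it in 31: this step is one of the 38 with about the same barrier; in SMD acetonitrile leaves this step's barrier about the same.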